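In `CC(C)C/[CH:3]=[CH:1]/[CH2:8][N+:2](C)(C)[O-:4]>>CC(C)C[C@H:3]([CH:1]=[CH2:8])[O:4][N:2](C)C`, the nitrogen N2 carries two methyl groups and the oxygen O4, with a formal positive charge on N2 and a formal negative charge on O4. N2 is also bonded to the methylene carbon C8, which stands next to C1 of the carbon-carbon double bond C3-C1. At the other end of that double bond, C3 bears one hydrogen and an isobutyl group. Reading across to the product, C3-O4 forms and C8-N2 breaks, while C1-C8 rises to a double bond and C3-C1 drops to a single bond. The oxygen stays on N2, together with both methyl groups, and the isobutyl group stays on C3. As drawn, from left to right, this step is a [2,3]-Meisenheimer rearrangement of an allylic amine oxide.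

The saddle point between these two structures and the minima on both sides were optimised at B3LYP-D3(BJ)/def2-SVP in the gas phase, and every other level named below is a single point on those structures. The discussion therefore concerns energies alone. What does each change of level do to the barrier of this one saddle point? And how high is that barrier at each level? The setting, unless another is named: electronic energy, B3LYP-D3(BJ)/def2-SVP, the gas phase, with a barrier measured from the reactant at its lowest located minimum.

Take first the level that keeps the functional and replaces the basis set: in electronic energy in the gas phase, the change from B3LYP-D3(BJ)/def2-SVP to B3LYP-D3(BJ)/6-31G(d)//B3LYP-D3(BJ)/def2-SVP raises the barrier, counted from the reactant at its lowest located minimum, by 1.5 kcal/mol. Two further levels share one basis set and differ in functional. For the first of these, in electronic energy in the gas phase, the change from B3LYP-D3(BJ)/def2-SVP to PBE0-D3(BJ)/def2-TZVP//B3LYP-D3(BJ)/def2-SVP raises the barrier, counted from the reactant at its lowest located minimum, by 4.5 kcal/mol. For the second, in electronic energy in the gas phase, the change from B3LYP-D3(BJ)/def2-SVP to ωB97X-D/def2-TZVP//B3LYP-D3(BJ)/def2-SVP raises the barrier, counted from the reactant at its lowest located minimum, by 8.1 kcal/mol. The last level brings another functional and another basis set, and here in electronic energy in the gas phase, the change from B3LYP-D3(BJ)/def2-SVP to M06-2X/6-311+G(d,p)//B3LYP-D3(BJ)/def2-SVP raises the barrier, counted from the reactant at its lowest located minimum, by 10.4 kcal/mol.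

Now the barriers themselves, in the same sequence. The series opens with an 11.9 kcal/mol barrier at B3LYP-D3(BJ)/def2-SVP in the gas phase, in electronic energy, above the reactant at its lowest located minimum. Next comes a 13.4 kcal/mol barrier at B3LYP-D3(BJ)/6-31G(d)//B3LYP-D3(BJ)/def2-SVP in the gas phase, in electronic energy, above the reactant at its lowest located minimum. The third entry is a 16.4 kcal/mol barrier at PBE0-D3(BJ)/def2-TZVP//B3LYP-D3(BJ)/def2-SVP in the gas phase, in electronic energy, above the reactant at its lowest located minimum. The same saddle point then carries a 20.0 kcal/mol barrier at ωB97X-D/def2-TZVP//B3LYP-D3(BJ)/def2-SVP in the gas phase, in electronic energy, above the reactant at its lowest located minimum. The series closes with a 22.3 kcal/mol barrier at M06-2X/6-311+G(d,p)//B3LYP-D3(BJ)/def2-SVP in the gas phase, in electronic energy, above the reactant at its lowest located minimum.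

What of the two ends of the path, the amine oxide and the product with its new carbon-oxygen bond? The passage between them carries a -14.1 kcal/mol reaction energy at B3LYP-D3(BJ)/def2-SVP in the gas phase, in electronic energy, between the reactant and the product, each at its lowest located minimum. Next in the sequence comes a -13.2 kcal/mol reaction energy at B3LYP-D3(BJ)/6-31G(d)//B3LYP-D3(BJ)/def2-SVP in the gas phase, in electronic energy, between the reactant and the product, each at its lowest located minimum. The third entry is a -10.7 kcal/mol reaction energy at PBE0-D3(BJ)/def2-TZVP//B3LYP-D3(BJ)/def2-SVP in the gas phase, in electronic energy, between the reactant and the product, each at its lowest located minimum. The same two minima then carry a -11.9 kcal/mol reaction energy at ωB97X-D/def2-TZVP//B3LYP-D3(BJ)/def2-SVP in the gas phase, in electronic energy, between the reactant and the product, each at its lowest located minimum. The last entry is a -11.5 kcal/mol reaction energy at M06-2X/6-311+G(d,p)//B3LYP-D3(BJ)/def2-SVP in the gas phase, in electronic energy, between the reactant and the product, each at its lowest located minimum.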